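The reactant `C[c:4]1[cH:1]o[c:9](O)[c:7]1N` is a five-membered ring of four carbons and one oxygen. C1 and C9 are the two carbons next to the ring oxygen. C1 carries a hydrogen, C9 a hydroxyl group, C7 an amino group and C4 a methyl group. In the product `C[C:4]1=[C:7](N)[C@@:9]2(O)O[C@@H:1]12` a new bond C9-C1 forms across the ring. C1, C9 and the oxygen then make up a three-membered ring, and C1, C4, C7 and C9 a four-membered ring that shares the new bond with it. No bond breaks. As drawn, C9-C7 drops to a single bond, C7-C4 rises to a double bond, and C4-C1 drops to a single bond.

From the structures alone, the forecaster reasoned that the delocalised stabilisation of the ring would be given up along the way. It reasoned that two small fused rings would place the product high above the reactant. The forecaster thought that the hydroxyl group and the amino group would give back only a small part of this cost. A costly barrier, lying above the reaction energy, was therefore expected. The forecaster argued that a product so high in energy should pull the transition state toward the product end of the path. The forecaster pictured the closure as one continuous event, and it expected no hidden second event on the way.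

To follow the path, two conventions are needed: bond orders are Wiberg bond orders in the IAO basis and charges are IAO charges, and what follows is electronic energy at B3LYP-D3(BJ)/def2-SVP in the gas phase wherever nothing else is named, with each barrier counted from the minimum at the reactant end of the path. The quantity to watch is the distance between the two carbons beside the oxygen. Near the start of the bond changes, at 4% of the stretch of the path in which the bonds change the electronic energy at B3LYP-D3(BJ)/def2-SVP in the gas phase is 86.1 kcal/mol above the minimum at the reactant end of the path, with C9-C1 at 2.13 Å (bond order 0.19). Where does the top of the path lie? The calculation gives the answer that the transition state lies at 29% of the stretch of the path in which the bonds change. The climb to this point comes out as a barrier of 88.2 kcal/mol in electronic energy above the minimum at the reactant end of the path at B3LYP-D3(BJ)/def2-SVP in the gas phase. On the same geometries the calculation gives a barrier of 85.9 kcal/mol in electronic energy above the minimum at the reactant end of the path at ωB97M-V/def2-TZVP//B3LYP-D3(BJ)/def2-SVP in the gas phase. On the height of the climb, the blind forecast of 58.0 kcal/mol for the barrier in electronic energy above the minimum at the reactant end of the path at B3LYP-D3(BJ)/def2-SVP in the gas phase came out 30.2 kcal/mol too low. On the place of the saddle point, the blind forecast that the transition state would be late does not hold: judged by how far the bond changes have come, the transition state is early.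

Beyond the top, the thing to look at is how the new bond of the three-membered ring stands close to the product end. There, at 92% of the stretch of the path in which the bonds change the electronic energy at B3LYP-D3(BJ)/def2-SVP in the gas phase is 67.9 kcal/mol above the minimum at the reactant end of the path, with C9-C1 at 1.56 Å (bond order 0.87). On the course of the path as a whole, the blind forecast that the path would run in one stage holds: the path has a single stage.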